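What can be read off the drawings before any number is asked for? Both members are open chains, `[H]/[N:8]=[N:7]/[N:9]=[C:2](\C)N` and `[H]/[N:8]=[N:7]/[N:9]=[CH:2]\C`, in which three nitrogen atoms run from N8 through N7 to N9 and end at the carbon C2. The closure joins the two ends: C2-N8 forms, and a ring of four atoms is drawn in the products `C[C:2]1(N)[N:9]=[N:7][NH:8]1` and `C[CH:2]1[N:9]=[N:7][NH:8]1`. C2 carries a methyl group in both chains. The one thing that varies is the other group on C2, an amino group or a hydrogen, and it sits directly on an atom that gains a bond.

What would such a change do? The forecaster reasoned that the lone pair of the amino group would spread into the double bond from C2 to N9 and on into the chain, steadying the open form. It reasoned that this would leave C2 a poorer target for N8, and that the spreading would be given up as C2 takes on its fourth bond. The forecaster expected the amino group to help the starting chain more than the saddle point. It also thought that the groups on C2 would have to twist past the hydrogen on N8, and that an amino group would be more in the way there. The forecaster expected the hydrogen member to have the lower barrier, with the amino member above it by a moderate margin.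

To test this an energy convention has to be fixed: the level is ωB97M-V/def2-TZVP//B3LYP-D3(BJ)/def2-SVP in the gas phase and the energies are given in electronic energy, unless something else is named; a barrier is counted from the minimum at the reactant end of the path. On the question of which member lies below the other, the blind forecast that the hydrogen member would have the lower barrier does not hold: the barrier in electronic energy above the minimum at the reactant end of the path at ωB97M-V/def2-TZVP//B3LYP-D3(BJ)/def2-SVP in the gas phase for the amino member, 22.5 kcal/mol, is lower than that for the hydrogen member, 37.9 kcal/mol. As to the size of the gap, the blind forecast of 3.0 kcal/mol for the gap by which the hydrogen member would lie below the other, both barriers taken in electronic energy above the minimum at the reactant end of the path at ωB97M-V/def2-TZVP//B3LYP-D3(BJ)/def2-SVP in the gas phase, came out 18.4 kcal/mol too large. Set from one member to the other, the calculation finds that the barrier in electronic energy above the minimum at the reactant end of the path at ωB97M-V/def2-TZVP//B3LYP-D3(BJ)/def2-SVP in the gas phase of the amino member lies 15.4 kcal/mol below that of the hydrogen member.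

Does this hang on the level at which the energy is taken? At the level of the geometry itself the calculation has a barrier for the amino member of 24.2 kcal/mol in electronic energy above the minimum at the reactant end of the path at B3LYP-D3(BJ)/def2-SVP in the gas phase. Its partner shows a barrier for the hydrogen member of 38.5 kcal/mol in electronic energy above the minimum at the reactant end of the path at B3LYP-D3(BJ)/def2-SVP in the gas phase.

Where does the step end in each case? In the computed end points, the reaction energy in electronic energy between the minima at the two ends of the path at ωB97M-V/def2-TZVP//B3LYP-D3(BJ)/def2-SVP in the gas phase for the hydrogen member, 4.8 kcal/mol, is lower than that for the amino member, 10.8 kcal/mol. And where along the path does the saddle point stand? By the calculation, the transition state is central in both members.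

The varied group stands on C2. The bond to ask about next is the new one, C2-N8. In the optimised saddle points, C2-N8 at the transition state of the amino member, 1.92 Å, is shorter than that bond at the transition state of the hydrogen member, 2.01 Å. Does that distance go along with the barrier in this pair? In this pair the lower barrier in electronic energy above the minimum at the reactant end of the path at ωB97M-V/def2-TZVP//B3LYP-D3(BJ)/def2-SVP in the gas phase goes with the shorter C2-N8 distance at the transition state.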